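In the step `C=[C:8]1[O:7][C:4](=O)[C@:5]1(C)c1ccoc1>>C=[C:8]=[O:7].C[C:5](c1ccoc1)=[C:4]=O`, what becomes of C5-C8 and C4-O7, which molecules come out, and what does the calculation give for the barrier?

The step drawn here, read from left to right, is a [2+2] cycloreversion of a 4-alkylidene beta-lactone to two ketenes.

C5-C8 and C4-O7 are the two bonds that break, and no bond forms between atoms that are apart in the reactant. These two bonds lie on opposite edges of the lactone ring. The other two ring bonds stay, and each gains in order: C5-C4 rises to a double bond and O7-C8 rises to a double bond.

The reactant, `C=[C:8]1[O:7][C:4](=O)[C@:5]1(C)c1ccoc1`, is a four-membered ring built from C4, C5, C8 and O7. C4 is the carbonyl carbon of the lactone: it carries an exocyclic oxygen by a double bond and has single bonds to O7 and C5. O7 is the ring oxygen, bonded to C4 and C8. C8 carries the exocyclic methylene group by a double bond, and that double bond stands on both sides of the arrow. C5 is a quaternary stereocentre: it has ring bonds to C4 and C8 and carries a methyl group and a furan ring, attached through a ring carbon one atom removed from the furan oxygen.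

The products are two ketenes: `C=[C:8]=[O:7]`, in which C8 now bears the methylene group and O7 by two double bonds, and `C[C:5](c1ccoc1)=[C:4]=O`, in which C5 bears the methyl group, the furan ring and a double bond to C4, while C4 keeps its oxygen by a double bond. The four-membered ring is gone, and C5 is a stereocentre no longer.

The geometries come from B3LYP-D3(BJ)/def2-SVP; the barriers, electronic energies in the gas phase, count from the reactant at its lowest located minimum. This step's barrier is 46.9 kcal/mol at B3LYP-D3(BJ)/def2-SVP and 49.0 kcal/mol at ωB97M-V/def2-TZVP: it moves by +2.1 kcal/mol. Of its class 55 steps are computed alike: for them that move has a median of +2.0 kcal/mol, and eight of ten lie between +0.8 kcal/mol and +3.6 kcal/mol: this step lies inside that span. Add the class's median to a barrier at B3LYP-D3(BJ)/def2-SVP: in eight of ten or more of these steps the sum lay within 1.6 kcal/mol of the barrier at ωB97M-V/def2-TZVP; on a next step of the class allow for as much. For this step too the sum came within the allowance: 48.9 kcal/mol, 0.1 kcal/mol from its barrier at ωB97M-V/def2-TZVP; taken as it is, the barrier at B3LYP-D3(BJ)/def2-SVP misses that at ωB97M-V/def2-TZVP by 2.1 kcal/mol; this step is one of the 55 steps counted.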